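How hard is it for the radical carbon on this ring to reach the allyl group on the neighbouring oxygen?

Let us read the drawing together: `c1(OC[CH:8]=[CH2:4])[c:7]c(ccc1[C@@H](N1C[C@H](NC(=O)OC(C)(C)C)CC1)c1ccncc1)C(C)(C)C>>c1cnccc1[C@@H](c1ccc(C(C)(C)C)[c:7]2[CH2:4][CH:8]COc12)N1C[C@H](NC(OC(C)(C)C)=O)CC1`. C7 is the radical carbon of the benzene ring. One ring neighbour of C7 carries the tert-butyl group, and the other carries the oxygen of the allyl group. That oxygen is joined to a methylene carbon, and this to C8, which is double-bonded to the terminal carbon C4.

The reaction is a six-membered ring closure by an aryl radical on an allyl group. One new bond forms, C4-C7, and the ring it closes contains C7, its oxygen-bearing neighbour, the oxygen, the methylene carbon, C8 and C4. C4-C8 becomes a single bond, and in the product C8 bears the unpaired electron.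

So there are two bonds to watch. How far apart are C4 and C7 at the saddle, and what has become of the double bond there? In the reactant, the calculation gives a C4-C8 distance of 1.32 Å at the path's start. The transition state shows C4-C7 of length 2.27 Å at the transition state, alongside C4-C8 at 1.35 Å in the transition state. The product has C4-C7 at 1.52 Å at the path's end, alongside C4-C8 at 1.48 Å at the path's end.

Now to your question: how high is the climb? Both energies and geometries stem from OrbMol v2 (a neural network potential). For the energies, the scale is gas-phase electronic energy, from the minimum on the reactant side. The calculation gives this ring closure a 10.0 kcal/mol barrier. And where does the step finish? The computed profile gives it a reaction energy that comes to -29.8 kcal/mol between the two end minima. The barrier belongs to one initial conformer. The potential was built to copy ωB97M-V with def2-TZVPD.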